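Picture what the forecaster had to go on. It had the two structures, the list of bonds that change, the method and the question. It had no energy, no length and no bond order from the calculation. You start from the same place, so look at the reactant `Cc1ccc(/[CH:6]=[CH:2]\[CH2:9][O:1][CH:8]=[CH2:5])cc1` with me.

What is bonded to what? O1 carries a vinyl group, C8 and C5, on one side and the methylene C9 on the other. C9 is joined to C2, and C2 is double-bonded to C6, which bears the ring with the methyl group. In the product `Cc1ccc([C@H:6]([CH2:5][CH:8]=[O:1])[CH:2]=[CH2:9])cc1` the bond C5-C6 forms and the bond O1-C9 breaks. C8-O1 rises to a double bond and C9-C2 rises to a double bond. C5-C8 drops to a single bond and C2-C6 drops to a single bond. The reacting atoms form a ring of six atoms at the transition state, and its shape is a chair.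

How did the forecaster reason from this? The forecaster argued that the aryl ring on C6 would spread out the partial radical or cationic character that it pictured there, and that this should bring the barrier down. Because the new bond would form at a stabilised carbon, it expected that bond to be long at the saddle point. The oxygen-carbon bond should then be stretched to a smaller degree. Against the stabilisation the forecaster reasoned that conjugation between the double bond and the aryl ring would be lost as C6 turns tetrahedral. It thought that the cis double bond would put the aryl group in a pseudoaxial place on the chair, and that this should cost energy. The remote methyl group was thought to count for almost nothing. Weighing these, the forecaster expected a barrier slightly under what it took as normal for simple ethers of this kind. It also guessed that the transfer of bond order would stand about midway, and that the transition state would therefore be central.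

Now to the computed saddle point. You begin with the new bond, where the optimised structure has C5-C6 measuring 2.42 Å at the transition state. On this distance, the forecast of 2.35 Å for C5-C6 is 0.07 Å shorter than the calculated value and counts as a hit. And the bond that goes? The same geometry shows O1-C9 measuring 1.99 Å. The forecast of 1.90 Å for O1-C9 is 0.09 Å shorter than the calculated value and counts as a hit.

How far have the two bonds come? One convention is needed here: by bond order is meant the Wiberg bond order in the IAO basis, by charge the IAO charge, at B3LYP-D3(BJ)/def2-SVP. Counted that way, C5-C6 has made 29% of its change in bond order at the transition state, while O1-C9 has made 60% of its change in bond order. You can also read that on average the two forming and breaking bonds stand at 44% of their change in bond order. As to where the saddle point sits along the path, the blind forecast that the transition state would be central holds: the transition state is central.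

How high is the climb? Another convention comes in at this point: unless something else is named, an energy here is an electronic energy with zero-point energy at ωB97M-V/def2-TZVP on geometries from B3LYP-D3(BJ)/def2-SVP in the gas phase, and a barrier is counted from the reactant at its lowest located minimum. The calculation finds a 34.1 kcal/mol barrier in electronic energy with zero-point energy above the reactant at its lowest located minimum at ωB97M-V/def2-TZVP//B3LYP-D3(BJ)/def2-SVP in the gas phase. For the height, the blind forecast of 29.0 kcal/mol for the barrier in electronic energy with zero-point energy above the reactant at its lowest located minimum at ωB97M-V/def2-TZVP//B3LYP-D3(BJ)/def2-SVP in the gas phase lies 5.1 kcal/mol under the calculated value.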